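`C[CH:2](NN[CH:1]=[O:6])[OH:4]`

Start with the two carbons that react, as drawn: C2 carries a methyl group, a hydroxyl group and a hydrogen, H2, while C1 is a formyl carbon with one hydrogen and a double bond to its oxygen, O6, and each of the two is bonded to one nitrogen of a nitrogen-nitrogen link: `C[CH:2](NN[CH:1]=[O:6])[OH:4]>>C[C:2](NN[CH2:1][OH:6])=[O:4]`. The class of this step gathers steps that start from one molecule, drawn from two public data sets and recomputed alike, in each of which, as here, a carbon-hydrogen bond forms, a hydrogen-oxygen bond forms, a carbon-hydrogen bond breaks, a hydrogen-oxygen bond breaks, a carbon-oxygen single bond becomes a double bond and a carbon-oxygen double bond becomes a single bond. The sorting looks at the changing bonds and at which of them share an atom, at nothing beyond in the molecule; the members hold up to 10 non-hydrogen atoms.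

What is the reactant, then? It is one open chain with two nitrogens at its centre, the formyl group at one end and the hydroxyl-bearing carbon at the other. O4 is the hydroxyl oxygen on C2, and H4 is its hydrogen. Which atoms change partners? Two hydrogens cross from one end of the chain to the other. C2-H2 breaks and C1-H2 forms. O4-H4 breaks and O6-H4 forms. In the same step, C2-O4 rises to a double bond and C1-O6 drops to a single bond. At the saddle point the reacting atoms form a ring of six atoms. And what do you have in the product? C2 bears a carbonyl oxygen, O4, beside its methyl group, and C1 bears two hydrogens and a hydroxyl group.

Geometries from B3LYP-D3(BJ)/def2-SVP; on them electronic energies in the gas phase, barriers from the minimum at the reactant end of the path. 49.4 kcal/mol at B3LYP/def2-SVP, 48.2 kcal/mol at B3LYP-D3(BJ)/def2-SVP: this step's barrier moves by -1.2 kcal/mol between the two. For that change the class's median is -0.5 kcal/mol over 80 steps computed alike; eight of ten lie between -1.2 kcal/mol and +0.1 kcal/mol; this step lies at the lower edge of that span. The class's median move is small, -0.5 kcal/mol, so it is the allowance that counts; for a next step computed alike expect the barrier at B3LYP-D3(BJ)/def2-SVP within 0.7 kcal/mol of its barrier at B3LYP/def2-SVP plus the class's median: in the class itself that held for eight of ten or more of the steps. Two distances for this step: 1.2 kcal/mol between its barriers at B3LYP/def2-SVP and at B3LYP-D3(BJ)/def2-SVP as they stand, 0.7 kcal/mol once the median is added (48.9 kcal/mol): the latter is within the allowance. This step is one of the 80 steps counted.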